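`COC(=O)[N:9]=[N+:8]=[N-:3].O=C[CH:5]=[CH2:4]`

Take the ring of five atoms in which the bonds change, N9, N8, N3, C4 and C5, and put the whole step in front of you: `COC(=O)[N:9]=[N+:8]=[N-:3].O=C[CH:5]=[CH2:4]>>COC(=O)[N:9]1[N:8]=[N:3][CH2:4][C@@H:5]1C=O`. The step drawn here, read from left to right, is a 1,3-dipolar cycloaddition of an azide to an alkene. What comes in on the left? You have two molecules. The first is the azide `COC(=O)[N:9]=[N+:8]=[N-:3]`, methyl azidoformate: a chain of three nitrogens, N9, N8 and N3, with a methoxycarbonyl group on N9, drawn with a positive charge on N8 and a negative charge on N3. The second is the alkene `[CH2:4]=[CH:5]C=O`, acrolein: C4 is its methylene end, and C5 carries the aldehyde group. And on the right? You have one molecule, `COC(=O)[N:9]1[N:8]=[N:3][CH2:4][C@@H:5]1C=O`, a triazoline whose ring holds all five of those atoms and which is drawn with neither formal charge. Which bonds are new? Two bonds form: N9-C5 joins the nitrogen end bearing the methoxycarbonyl group to the carbon bearing the aldehyde group, and N3-C4 joins the terminal nitrogen to the methylene carbon. Which are gone? In the drawing, no bond breaks outright. C5-C4 drops to a single bond, and N9-N8 drops to a single bond. The methoxycarbonyl group and the aldehyde group now stand on neighbouring ring atoms, N9 and C5. C5 is a stereocentre in the product, drawn as one configuration. Everything here is at B3LYP-D3(BJ)/def2-SVP in the gas phase, the geometries and harmonic frequencies too; in this class two molecules become one; for both reaction energies the reactant side's energy is taken off the product side's: a difference between the separate, relaxed molecules of the two sides. For this step the calculation gives a reaction energy of -25.5 kcal/mol in electronic energy and of -21.8 kcal/mol with zero-point energy: its correction is +3.7 kcal/mol. Zero-point energy is what vibrations hold even at absolute zero; two molecules end as one, so free motion has turned into further vibrations, and the product side holds more zero-point energy. Over all 22,029 computed steps in which two molecules become one, whatever their class, none larger than 28 non-hydrogen atoms, the correction has a median of +4.5 kcal/mol, and four in five lie between +3.4 kcal/mol and +5.6 kcal/mol; a step of an unknown class can go by this: add 4.5 kcal/mol to its electronic reaction energy, give or take 1.1 kcal/mol. That margin comes from the classes counted, most of them cycloadditions, and holds less often outside them. The 636 steps counted for this class have their median correction at +4.0 kcal/mol, and four in five of the corrections lie between +3.6 kcal/mol and +4.5 kcal/mol; this step's own correction lies inside that range. To estimate the reaction energy with zero-point energy of a further step of this class, add 4.0 kcal/mol to its electronic reaction energy and allow 0.5 kcal/mol (how far that range reaches from its median); the two margins come from how far the corrections scatter; the error of the level itself is in neither. Worked on this step, the rule by the count of molecules gives -21.0 kcal/mol; computed: -21.8 kcal/mol; 0.8 kcal/mol apart, inside the count's margin of 1.1 kcal/mol. The class's rule on this step: -25.5 kcal/mol plus 4.0 kcal/mol gives -21.5 kcal/mol, 0.3 kcal/mol from the computed -21.8 kcal/mol, inside the class's margin of 0.5 kcal/mol; on this step the class's rule is the closer of the two.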